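The reactant `[H]/[N:3]=[N+:4](\[O-:9])[C:2](=C)C` carries three groups on the cationic nitrogen N4: the oxide oxygen O9, the doubly bonded nitrogen N3, and the carbon C2. N3 bears one hydrogen. C2 is the inner carbon of an isopropenyl group, with a methyl group and a terminal methylene group attached to it. In the product `C=[C:2](C)[NH:3][N:4]=[O:9]` the same carbon, with the same two groups, sits on N3, which keeps its hydrogen, N3-N4 has dropped to a single bond, and N4 is drawn with a double bond to O9 and no formal charge. Two bonds change as drawn: N3-C2 forms and C2-N4 breaks. C2, N3 and N4 are the reacting atoms, so the transition state holds a ring of three atoms.

From the structures one would expect C2 to bridge both nitrogens at the saddle point. The forecaster reasoned that a three-centre arrangement of this kind should be costly, and it thought that the nitrogen lone pairs and the oxide charge would give little help. The forecaster argued that the pi system on C2 could lend density to the bridging position, and that the methyl group might add some stabilisation, but it expected the barrier to stay high. The forecaster judged that the change from a charge-separated arrangement to a neutral one should release energy, so it expected a somewhat early geometry with both bonds to C2 stretched. The forecaster held that the product bond to N3 should be the shorter of the two full bonds, so it expected the breaking bond to be further along than the forming one.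

The geometry of the three-membered ring comes next. The calculation gives N3-C2 at 1.95 Å and C2-N4 at 1.83 Å at the transition state. For the forming bond, the forecast of 1.88 Å for N3-C2 came out 0.07 Å too short, which counts as a hit. For the breaking bond, the forecast of 1.85 Å for C2-N4 came out 0.02 Å too long, which counts as a hit.

How far has each bond come? A convention is needed here: the bond orders are of Wiberg's kind, in the IAO basis and the charges are IAO charges, at B3LYP-D3(BJ)/def2-SVP on the data set's geometries. The calculation gives N3-C2 with a bond order of 0.40 at the transition state and C2-N4 with a bond order of 0.44. As shares of the whole change, N3-C2 has made 38% of its change in bond order, and C2-N4 has made 53% of its change in bond order. The blind forecast that C2-N4 would be further along than N3-C2 at the transition state has the numbers leaning in its favour: they put C2-N4 ahead, though not by enough on every measure for a firm call. On average, the two forming and breaking bonds have made 46% of their change in bond order on average at the transition state, and the saddle point is central. The bond to the oxide oxygen takes part as well, the calculation giving N4-O9 with a bond order of 1.53 at the transition state.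

How high does this bridged arrangement lie? For the energies, unless something else is named, an energy here is an electronic energy at B3LYP-D3/TZVP in the gas phase, and a barrier is counted from the reactant as the data set optimised it on its own. The energies are the RGD1 data set's own, at B3LYP-D3/TZVP; the set assigned the saddle point to this reaction with a trained classifier and reports no path followed from it at a DFT level; bond orders and charges are ours, at B3LYP-D3(BJ)/def2-SVP on the data set's geometries. The calculation gives a barrier of 59.8 kcal/mol in electronic energy at B3LYP-D3/TZVP in the gas phase (above the reactant as the data set optimised it on its own). Held against that number, the blind forecast of 44.0 kcal/mol for the barrier in electronic energy at B3LYP-D3/TZVP in the gas phase (above the reactant as the data set optimised it on its own) came out 15.8 kcal/mol too low. The comparison of the two sides comes out as a reaction energy of -9.7 kcal/mol in electronic energy at B3LYP-D3/TZVP in the gas phase (between the molecules of the two sides, each as the data set optimised it on its own). For the back reaction, in which C2 is again bonded to N4, the calculation gives a reverse barrier of 69.6 kcal/mol in electronic energy at B3LYP-D3/TZVP in the gas phase (above the product as the data set optimised it on its own).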